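The forecaster could see the two drawn structures, `CC[C:7](C)([NH2:3])/[N:8]=[CH:9]/O` and `CC/C(C)=N/C(N)O`, and the list of bonds that change. It could see no geometry of the saddle point and no energy.

The drawings say this. The amino nitrogen N3 sits on C7, a carbon that also bears a methyl group, an ethyl group and N8. N8 is doubly bonded to C9, and C9 bears the hydroxyl group. In the product N3 sits on C9. C9-N3 forms and C7-N3 breaks. C9-N8 drops to a single bond and C7-N8 rises to a double bond. The reacting atoms C7, N8, C9 and N3 form a ring of four atoms at the transition state, and nothing outside the molecule takes part.

The forecaster reasoned that a shift through so small a ring, with no acid or base to help, should be costly. It thought that the hydroxyl group would make C9 a poorer target for the lone pair of N3, and that this would add to the cost. It argued that the two alkyl groups on C7 would help the departing bond to lengthen. The forecaster judged the two sides to be of comparable stability, and it expected the transition state to be central for that reason. Both partial bonds to N3 were expected to be stretched by like amounts, with the breaking one expected to be slightly the longer.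

Now to the optimised saddle point, which has a single imaginary frequency of 461i cm-1. The new bond comes out as C9-N3 at 1.60 Å at the transition state, against C9-N3 at 1.45 Å at the product end of the path. The blind forecast of 1.95 Å for C9-N3 at the transition state is 0.35 Å longer than the calculated value. The old bond starts as C7-N3 at 1.47 Å at the reactant end of the path and stands as C7-N3 at 1.80 Å at the transition state. On this second distance, the forecast of 2.05 Å for C7-N3 is 0.25 Å longer than the calculated value.

How far have the bonds come at that point? A word on terms: by bond order is meant the Wiberg bond order in the IAO basis, by charge the IAO charge, at B3LYP-D3(BJ)/def2-SVP. The saddle point carries a bond order of 0.79 for C9-N3 at the transition state and a bond order of 0.59 for C7-N3. In terms of progress, C9-N3 has made 78% of its change in bond order, while C7-N3 has made 41% of its change in bond order. The two forming and breaking bonds have made 60% of their change in bond order on average. As for where the saddle point lies on the path, the blind forecast that the transition state would be central holds: the transition state is central.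

What remains is the height of the climb. For what comes next, energies are given in electronic energy at M06-2X/def2-TZVP//B3LYP-D3(BJ)/def2-SVP in the gas phase, unless something else is named, and a barrier is counted from the minimum at the reactant end of the path. Between the two ends the calculation finds a 3.9 kcal/mol reaction energy in electronic energy between the minima at the two ends of the path at M06-2X/def2-TZVP//B3LYP-D3(BJ)/def2-SVP in the gas phase. At this level the two ends lie further apart in energy than the forecaster had judged, with the product the higher. One other functional on the same geometries yields a 56.5 kcal/mol barrier in electronic energy above the minimum at the reactant end of the path at ωB97M-V/def2-TZVP//B3LYP-D3(BJ)/def2-SVP in the gas phase. The reference value is a 58.1 kcal/mol barrier in electronic energy above the minimum at the reactant end of the path at M06-2X/def2-TZVP//B3LYP-D3(BJ)/def2-SVP in the gas phase. The blind forecast of 44.0 kcal/mol for the barrier in electronic energy above the minimum at the reactant end of the path at M06-2X/def2-TZVP//B3LYP-D3(BJ)/def2-SVP in the gas phase lies 14.1 kcal/mol under the calculated value.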